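What has to happen to the atoms in `C[CH2:4][S:2][S@@:3](c1c(F)c(F)c(F)c(F)c1F)=[O:8]>>C[CH:4]=[S:2].Fc1c(F)c(F)c([S:3][OH:8])c(F)c1F`?

Start with the bonds: H4-O8 has to form, while H4-C4 and S2-S3 have to break. The step drawn here, read from left to right, is a syn elimination of a thiosulfinate over five centres, giving a thiocarbonyl compound and a sulfenic acid.

The reactant, `C[CH2:4][S:2][S@:3](=[O:8])c1c(F)c(F)c(F)c(F)c1F`, is a single molecule with two sulfur atoms joined to each other. S2 carries the ethyl group through C4, and C4 bears the methyl group, H4 and one further hydrogen. S3 bears three things: S2, O8 by a double bond, and the pentafluorophenyl ring through a ring carbon. It is drawn as a stereocentre. The other five ring carbons each carry one fluorine. Reading along the connections gives an unbranched chain of C4, S2, S3 and O8, with H4 on C4 at one end and O8 at the other. At the saddle point the reacting atoms form a ring of five atoms: C4, S2, S3, O8 and H4.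

The products are two separate molecules. In `C[CH:4]=[S:2]`, C4-S2 rises to a double bond, and C4 now bears the methyl group and one hydrogen. In `[OH:8][S:3]c1c(F)c(F)c(F)c(F)c1F`, S3-O8 drops to a single bond, S3 bears the ring and O8, and O8 bears the former H4.

In the steps of this class one molecule passes through the saddle point; either barrier is a height above the reactant at its lowest located minimum; energies, harmonic frequencies and geometries are from B3LYP-D3(BJ)/def2-SVP, gas phase. To the electronic barrier is added the change in zero-point energy, the energy that a molecule's vibrations keep even at absolute zero. In electronic energy the barrier is 15.5 kcal/mol, with zero-point energy 11.8 kcal/mol: this step's correction comes to -3.7 kcal/mol. The median of the corrections over 96 counted steps of this class is -3.5 kcal/mol; between -3.9 kcal/mol and -3.3 kcal/mol lie four of five; the step told here lies inside that range. With only the electronic barrier of a further step in hand: take off 3.5 kcal/mol, keep 0.4 kcal/mol as margin; at least four of five counted steps lay inside. What the median correction gives here, 12.0 kcal/mol, misses the computed 11.8 kcal/mol by 0.2 kcal/mol: inside the margin. Oxidised sulfur needs a larger basis than def2-SVP. This step's electronic barrier is better taken from ωB97M-V/def2-TZVP, which on the same geometries gives 26.2 kcal/mol.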